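Read as drawn, the dipole `CC/[N:9]=[N+:2](\C)[N-:7]C(C)=O` is a chain of three nitrogens with a different group on each atom. N9 carries an ethyl group and is joined to N2 by the drawn double bond. N2, the middle atom, carries a methyl group and the formal positive charge. N7 carries an acetyl group and the formal negative charge. Its partner `Br[C:6]#[CH:1]` has a bromine on C6 and a hydrogen on C1, with the triple bond between these two carbons.

Which end of the chain goes to which carbon? Two answers are open, and each requires two new bonds. On path 2, N9-C6 and N7-C1 form, as in `CC/[N:9]=[N+:2](\C)[N-:7]C(C)=O.Br[C:6]#[CH:1]>>CC[N:9]1[N:2](C)[N:7](C(C)=O)[CH:1]=[C:6]1Br`, and the product is `CC[N:9]1[C:6](Br)=[CH:1][N:7](C(C)=O)[N:2]1C`. There the acetyl-bearing N7 is bonded to the hydrogen-bearing ring carbon. On path 1, N9-C1 and N7-C6 form, as in `CC/[N:9]=[N+:2](\C)[N-:7]C(C)=O.Br[C:6]#[CH:1]>>CC[N:9]1[N:2](C)[N:7](C(C)=O)[C:6](Br)=[CH:1]1`, and the product is `CC[N:9]1[CH:1]=[C:6](Br)[N:7](C(C)=O)[N:2]1C`. There the same N7 is bonded to the bromine-bearing ring carbon. Each product holds a five-membered ring of three nitrogens and two carbons, and neither carries a formal charge as drawn. The two paths start from the same pair of molecules and differ only in this pairing of atoms.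

Working from the structures alone, the forecaster reasoned that the acetyl group would draw the negative charge on N7 into its carbonyl, leaving N9 as the more nucleophilic end. It reasoned that bromine would polarise the triple bond and that C1 would be the more electrophilic carbon. Matching these two ends should give the N9-C1 bond, with N7 closing onto C6, and that pairing would be path 1. The forecaster thought that the acetyl group and the bromine would stand on adjacent ring atoms on path 1, and that this contact would partly offset the orbital preference. The forecaster expected that path 1 would have the lower barrier, by a reduced margin.

Barriers are counted from the separated molecules; unless something else is named they are given in electronic energy, in the gas phase, at ωB97M-V/def2-TZVP//B3LYP-D3(BJ)/def2-SVP. The blind forecast that path 1 would have the lower barrier holds: the barrier in electronic energy above the separated molecules at ωB97M-V/def2-TZVP//B3LYP-D3(BJ)/def2-SVP in the gas phase on path 2, 13.6 kcal/mol, is higher than that on path 1, 12.2 kcal/mol. As to the size of the separation, the blind forecast of 2.0 kcal/mol for the gap by which path 1 would lie below the other, both barriers taken in electronic energy above the separated molecules at ωB97M-V/def2-TZVP//B3LYP-D3(BJ)/def2-SVP in the gas phase, came out 0.6 kcal/mol too large, which counts as a hit.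

At ωB97M-V/def2-TZVP, path 1 is favoured over path 2, of the paths computed. Three of every four levels tried name that same path. The barrier in electronic energy above the separated molecules at ωB97M-V/def2-TZVP//B3LYP-D3(BJ)/def2-SVP in the gas phase of path 1 lies 1.4 kcal/mol below that of path 2.

What do the two saddle points look like in the bonds that are forming? At the saddle point of path 2, N9-C6 at the transition state of path 2, 2.29 Å, is longer than N7-C1, 2.13 Å. The saddle point of path 1 has its own pair of forming bonds, and here N7-C6 at the transition state of path 1, 2.28 Å, is longer than N9-C1, 2.12 Å. For the progress of these bonds, by bond order is meant the Wiberg bond order in the IAO basis, at B3LYP-D3(BJ)/def2-SVP. On that measure, the two paths are about the same in the mean share of their change in bond order that the two forming bonds have made and the synchronicity, all at the transition state. As for the position of the saddle points along the reaction, the transition state is early in both paths.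

The two products can be set side by side as well, and here the reaction energy in electronic energy between the separate, relaxed molecules of the two sides at ωB97M-V/def2-TZVP//B3LYP-D3(BJ)/def2-SVP in the gas phase on path 1, -67.2 kcal/mol, is higher than that on path 2, -70.0 kcal/mol. One further comparison concerns the barriers from the functional used for the geometries, where the barrier in electronic energy above the separated molecules at B3LYP-D3(BJ)/def2-SVP in the gas phase on path 2, 6.9 kcal/mol, and that on path 1, 6.9 kcal/mol, are about the same.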